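Two methyl groups sit on one reacting carbon and a thiophene ring sits on another in the reaction as drawn: `C[C:9](C)=[C:3]=O.c1csc([C:4]#[CH:7])c1>>C[C:9]1(C)[C:3](=O)[C:4](c2cccs2)=[CH:7]1`. The step drawn here, read from left to right, is a [2+2] cycloaddition of a ketene with an alkyne to a cyclobutenone.

The ketene is a chain of three atoms, C9, C3 and the oxygen, joined by two double bonds in a row. C9 carries the two methyl groups and no hydrogen. C3 stands in the middle of the chain, bonded to C9 on one side and to the oxygen on the other, and it carries nothing else. The alkyne is a terminal one. C7 is its end carbon and carries one hydrogen. C4 is its inner carbon and carries the thiophene, a five-membered ring with one sulfur atom. That ring is attached through the carbon right next to its sulfur.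

Each reactant brings two reacting atoms, joined to each other by a multiple bond: C9-C3 is a double bond and C4-C7 is a triple bond. Two bonds form between the molecules. C9-C7 forms, joining the carbon with the methyl groups to the alkyne end that carries the hydrogen. C3-C4 forms, joining the middle carbon of the ketene to the carbon that carries the thiophene. C9-C3 drops to a single bond. C4-C7 drops to a double bond. The carbon-oxygen double bond and the thiophene ring are drawn the same on both sides, and no bond in the drawing is lost.

The product has a new four-membered carbon ring. In that ring C9 now bears two methyl groups and two ring bonds, C3 is a ketone carbon, and C4 and C7 share the one ring double bond, with the thiophene on C4 and the hydrogen on C7.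

Counted from the separated molecules; in this class two molecules meet at the saddle point; all at B3LYP-D3(BJ)/def2-SVP, geometries and harmonic frequencies too, as ideal gases at 298.15 K and 1 atm each. From electronic to Gibbs free energy a barrier adds three changes: zero-point energy, thermal enthalpy, and entropy times minus the temperature. 22.9 kcal/mol in electronic energy, 34.9 kcal/mol in free energy: a correction of +12.0 kcal/mol. The entropy term alone comes to +12.3 kcal/mol: at the saddle point two molecules move as one unit, and free motion has turned into vibration. 70 reactions of the class are counted: their median correction is +11.9 kcal/mol, and four of five run from +10.2 kcal/mol to +13.6 kcal/mol; here it lies inside that range. Among these reactions a correction of +11.9 kcal/mol brought the electronic barrier to the one in free energy, within a margin of 1.7 kcal/mol, in at least four cases in five. 22.9 kcal/mol plus 11.9 kcal/mol makes 34.8 kcal/mol; computed: 34.9 kcal/mol; the gap, 0.1 kcal/mol, lies inside the margin.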